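`c12nc(c([CH2:2][C@@H:6]3[O:4][CH2:8][CH2:3][N:1]([C:7](=O)[CH2:9]C)[CH2:5]3)n2ccc(c1)C)-c1c(C)cc(C(=O)NC)cc1C`

I start with the rings. A benzene ring bears a methylamide group, and methyl groups flank its link to a fused imidazopyridine. That link is a single bond to the imidazole half. From the neighbouring imidazole carbon the methylene C2 runs to C6 of a morpholine, and a propanoyl group sits on N1 through C7. Here is the drawing: `c12nc(c([CH2:2][C@@H:6]3[O:4][CH2:8][CH2:3][N:1]([C:7](=O)[CH2:9]C)[CH2:5]3)n2ccc(c1)C)-c1c(C)cc(C(=O)NC)cc1C`. The moving part is the ring itself, C3-C8-O4-C6-C5-N1. The step is a morpholine ring leaving its chair. Now the source of my numbers. The energies and structures come from OrbMol v2, which is a neural network potential.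

The forecaster began at N1, reasoning that the amide nitrogen lay nearly flat, with its lone pair delocalised into the carbonyl on C7, and that this eased torsion there and gave the path an easier start than in cyclohexane. O4 carries no hydrogens, which was taken to remove some eclipsing, while the short carbon-oxygen bonds were thought to tighten the ring and twisting about N1-C5 and N1-C3 to cost some amide conjugation. The barrier was placed in eclipsing along C5-C6 and C3-C8 as the ring passed through a half-chair-like geometry, at a height near the carbocyclic value or a little under it. The arm on C2 was judged comfortable at C6 in the chair and expected to pay a modest penalty from contacts with ring hydrogens in the twist-boat. The fused heteroaryl and the dimethylaryl group were thought able to compensate partly by reorienting and gaining dispersion contact. The propanoyl group was expected to stay roughly coplanar and simply follow the ring. The end point was pictured as a shallow twist-boat well above the chair, with a reverse barrier a little under that gap.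

Now the calculation. In the chair, C2 on C6 is equatorial. A chair lies at the start and a boat-like form at the end. Gas-phase electronic energy is meant, counted from the starting minimum, unless noted. The path climbs over a 7.5 kcal/mol barrier in electronic energy. The path was followed from a single initial conformer. The guess of 10.0 kcal/mol for the barrier in electronic energy turned out 2.5 kcal/mol too high. The second minimum sits 5.1 kcal/mol above the first in electronic energy. The forecast of 5.6 kcal/mol for the end minus the start in electronic energy came out 0.5 kcal/mol too high. I also read a return barrier of 2.4 kcal/mol in electronic energy. In the chair the sum of the three bond angles at N1 is about 360°, at the transition state 360°, in the boat-like form about 360°. The twist about C7-N1 (zero when flat) measures about 0° in the transition structure. I note 7.3 kcal/mol as the free energy of activation at 298 K (Grimme's treatment of low modes). In free energy at 298 K, end minus start is 4.5 kcal/mol. The potential mimics ωB97M-V/def2-TZVPD. I stop at this path. Other ways out of this chair, and the other chair, were not computed.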